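`O=[C:8]1[CH2:2][C@@:6](C2CCCC2)(C(F)(F)F)[O:7]1>>O=[C:8]=[CH2:2].FC(F)(F)[C:6](C1CCCC1)=[O:7]`

`CC(=O)OC[C@:6]1(C(F)(F)F)[CH2:2][C:8](=O)[O:7]1>>CC(=O)OC[C:6](C(F)(F)F)=[O:7].O=[C:8]=[CH2:2]`

One class holds both reactions shown: taken from left to right as drawn, either one is a [2+2] cycloreversion of a beta-lactone to a ketene and a carbonyl compound.

Both reactions have the same four-membered ring on the left-hand side, made up of C2, C6, O7 and C8, with an exocyclic carbonyl oxygen on C8 and a trifluoromethyl group on C6, and both have the same ketene on the right-hand side. In the cyclopentyl member and in the acetoxymethyl member alike, one molecule, the beta-lactone, stands on the left-hand side. Two molecules stand on the right-hand side: the ketene, which holds C2 and C8, and a carbonyl compound, which holds C6 and O7. The ring bonds C2-C6 and O7-C8 break, and the ring is gone. C2-C8 rises to a double bond, and C6-O7 rises to a double bond. The one group that is changed is the remaining substituent on C6, which is an atom whose bonds change. In the cyclopentyl member, a ring carbon of the cyclopentyl group is bonded directly to C6 on both sides. In the acetoxymethyl member, the methylene carbon of the acetoxymethyl group is bonded directly to C6 on both sides, and the ester oxygen and acetyl unit lie beyond that methylene carbon.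

The structures of reactants and products were optimised once, at B3LYP-D3(BJ)/def2-SVP, and both levels use them; right-hand side less left-hand side, taken between the separate, relaxed molecules of the two sides: that is either member's reaction energy; a difference of 1.0 kcal/mol or less is too close to call; above that, the lower reaction energy is the more negative or less positive one; what is compared throughout is the electronic reaction energy in the gas phase.

At B3LYP-D3(BJ)/def2-SVP, 33.1 kcal/mol is computed as the reaction energy of the cyclopentyl member, 36.4 kcal/mol as that of the acetoxymethyl member: a difference of 3.3 kcal/mol, and the cyclopentyl member lies lower.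

Taken at ωB97M-V/def2-TZVP, the reaction energy is 33.4 kcal/mol in the cyclopentyl member's case and 36.0 kcal/mol in the acetoxymethyl member's: a difference of 2.6 kcal/mol, and the cyclopentyl member lies lower.

The acetoxymethyl member's reaction energy less the cyclopentyl member's equals the energy of an exchange on paper, in which the acetoxymethyl member's reaction runs forwards and the cyclopentyl member's backwards.

As the level changes, the cyclopentyl member's reaction energy shifts by +0.3 kcal/mol, the acetoxymethyl member's by -0.4 kcal/mol; that takes the difference from +3.3 kcal/mol to +2.6 kcal/mol: a change of 0.7 kcal/mol.

For 170 counted pairs from 138 reactions of the class, signs aside, the median is 1.0 kcal/mol for a reaction energy's shift and 0.8 kcal/mol for a difference's change, and 1.4 kcal/mol bounds the change in eight pairs out of ten; ranking is possible at B3LYP-D3(BJ)/def2-SVP for 136 pairs: at ωB97M-V/def2-TZVP the ranking comes out the same in 126, opposite in none, too close to call in 10; this pair is one of the pairs counted for the class.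

For one more pair from the class, take the difference as it stands at B3LYP-D3(BJ)/def2-SVP and use that value at ωB97M-V/def2-TZVP: eight pairs out of ten stay within 1.4 kcal/mol; in 126 of the 136 ranked pairs the lower member stays the same; a difference changes by 0.8 kcal/mol in the median, a reaction energy on its own shifts by 1.0 kcal/mol: more, though not twice as much; agreement between the two settings is counted; the accuracy of either level is a separate matter.

In this pair the difference changes by 0.7 kcal/mol, within the rule's 1.4 kcal/mol; at B3LYP-D3(BJ)/def2-SVP as at ωB97M-V/def2-TZVP, the lower reaction energy belongs to the cyclopentyl member.

How often such an estimate holds was counted on some computed cases of the class; for further cases it may hold less often.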